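The molecule `[CH:4]#[N+:2][NH-:8]` has three atoms in a row, with a formal positive charge on the central N2 and a formal negative charge on N8. Each terminus carries one hydrogen: C4 at one end and N8 at the other. The alkyne `c1cc([C:7]#[CH:9])co1` has two different ends. C9 carries a hydrogen, and C7 carries the furan ring, attached through a ring carbon that is not bonded to the ring oxygen. Either terminus of the first molecule can therefore meet either end of the triple bond, and two pairings are possible.

Two bonds form on each path. The path named substituted carbon at nitrogen is drawn as `[CH:4]#[N+:2][NH-:8].c1cc([C:7]#[CH:9])co1>>c1cc(-[c:7]2[nH:8][n:2][cH:4][cH:9]2)co1`. Here C4-C9 and N8-C7 form, and C7, with its furan ring, is bonded to N8 in `c1cc(-c2ccoc2)[nH]n1`. The path named substituted carbon at carbon is drawn as `[CH:4]#[N+:2][NH-:8].c1cc([C:7]#[CH:9])co1>>c1cc(-[c:7]2[cH:4][n:2][nH:8][cH:9]2)co1`. Here C4-C7 and N8-C9 form, and C7, with its furan ring, is bonded to C4 in `c1cc(-[c:7]2[cH:4][n:2][nH:8][cH:9]2)co1`. Each product contains a new five-membered ring that holds N2 and N8.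

The forecaster thought that C4 would be the more nucleophilic terminus. The forecaster argued that the furan ring would push pi density toward C7, which is probably mistaken, since a donor there builds up pi density on the far carbon, C9. The forecaster reasoned that C9 would carry the larger coefficient in the empty orbital. The best orbital match was expected to pair C4 with C9 and N8 with C7. Placing the furan ring beside C4 should cost more than placing it beside N8. The forecaster expected that the path named substituted carbon at nitrogen would have the lower barrier. The forecaster judged that the hydrogens of the dipole and the mild donor on the alkyne should limit the gap between the two barriers.

Here the level is ωB97M-V/def2-TZVP//B3LYP-D3(BJ)/def2-SVP in the gas phase, energies are told in electronic energy and a barrier is measured from the separated molecules, save where something else is named. The blind forecast that the substituted carbon at nitrogen path would have the lower barrier holds: the barrier in electronic energy above the separated molecules at ωB97M-V/def2-TZVP//B3LYP-D3(BJ)/def2-SVP in the gas phase on the substituted carbon at nitrogen path, 9.1 kcal/mol, is lower than that on the substituted carbon at carbon path, 10.7 kcal/mol. On the size of the separation, the blind forecast of 2.5 kcal/mol for the gap by which the substituted carbon at nitrogen path would lie below the other, both barriers taken in electronic energy above the separated molecules at ωB97M-V/def2-TZVP//B3LYP-D3(BJ)/def2-SVP in the gas phase, came out 0.9 kcal/mol too large, which counts as a hit. Stated as a direct comparison, the barrier in electronic energy above the separated molecules at ωB97M-V/def2-TZVP//B3LYP-D3(BJ)/def2-SVP in the gas phase of the substituted carbon at nitrogen path lies 1.6 kcal/mol below that of the substituted carbon at carbon path. With these two barriers in hand, the substituted carbon at nitrogen path is favoured over the substituted carbon at carbon path, of the paths computed.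

The next question concerns the two saddle points, in each of which the reacting atoms form a ring of five atoms. Bond orders are Wiberg bond orders in the IAO basis, at B3LYP-D3(BJ)/def2-SVP. C4-C9 stands at 18% of its change in bond order at the transition state of the substituted carbon at nitrogen path, and N8-C7 stands at 14% of its change in bond order. Read as a pair, at the transition state of the substituted carbon at nitrogen path, C4-C9 and N8-C7 are about equally far along. The rival saddle point comes next: C4-C7 stands at 17% of its change in bond order at the transition state of the substituted carbon at carbon path, and N8-C9 stands at 18% of its change in bond order. For this pair, at the transition state of the substituted carbon at carbon path, N8-C9 and C4-C7 are about equally far along.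

Setting the two structures side by side, the mean share of their change in bond order that the two forming bonds have made at the transition state of the substituted carbon at carbon path, 17%, and that at the transition state of the substituted carbon at nitrogen path, 16%, are about the same. As for the position on the reaction coordinate, the transition state is early in both paths. On the balance between the two forming bonds, the synchronicity at the transition state of the substituted carbon at carbon path, 0.98, is larger than that at the transition state of the substituted carbon at nitrogen path, 0.86. Between the two products, the reaction energy in electronic energy between the separate, relaxed molecules of the two sides at ωB97M-V/def2-TZVP//B3LYP-D3(BJ)/def2-SVP in the gas phase on the substituted carbon at carbon path, -109.9 kcal/mol, and that on the substituted carbon at nitrogen path, -110.9 kcal/mol, are about the same. Beside all of these stands a second pair of barriers: the barrier in electronic energy above the separated molecules at B3LYP-D3(BJ)/def2-SVP in the gas phase on the substituted carbon at nitrogen path, 5.8 kcal/mol, is lower than that on the substituted carbon at carbon path, 8.1 kcal/mol.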